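`c1(-c2ccc(CCCC)cc2)ccc2c(c1F)[nH]c(-c1[c:9]c(OC[CH:5]=[CH2:8])c(cc1)C(O)=O)c2C`

How far apart do C9 and C5 stand at the transition state of this ring closure, and how high is that transition state? The step as drawn is `c1(-c2ccc(CCCC)cc2)ccc2c(c1F)[nH]c(-c1[c:9]c(OC[CH:5]=[CH2:8])c(cc1)C(O)=O)c2C>>c1cc2c(c(-c3[c:9]4[C@H:5]([CH2:8])COc4c(C(=O)O)cc3)[nH]c2c(c1-c1ccc(CCCC)cc1)F)C`. As drawn, the step is an attack of an aryl radical on an allyl group that makes a five-membered ring. In the reactant, C9 is the ring carbon with the open valence, and it bears no hydrogen. Its two neighbours in that benzene ring are the carbon that carries the indole substituent and the carbon that carries the allyloxy chain. The carboxylic acid group sits on the next ring carbon beyond the latter. The chain runs from the ring through oxygen and a methylene group to C5, which bears one hydrogen and is double-bonded to the terminal carbon C8. One bond forms, C5-C9, and none breaks as drawn. C8-C5 falls to a single bond. In the product, the oxygen and its methylene group belong to the new ring, and C8 stands outside that ring as a methylene end with the open valence. As drawn, C5 is a new stereocentre. What separates the two reacting carbons at the transition state, and what length does C8-C5 have there? The calculation places C5-C9 at 2.33 Å at the saddle, beside C8-C5 at 1.34 Å in the transition structure. Set next to these stand C8-C5 at 1.32 Å at the reactant end, C8-C5 at 1.49 Å at the product end and C5-C9 at 1.52 Å at the path's end. Now the energies. The energies and geometries were taken from OrbMol v2, which is a neural network potential. Here, the scale is gas-phase electronic energy, from the path's first minimum. How high is the climb? This step has a barrier of 3.1 kcal/mol. And where does the step finish? Last comes a reaction energy that comes to -34.7 kcal/mol between the minima at either end. The path was followed from a single starting conformer. The potential approximates ωB97M-V in def2-TZVPD.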